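The question is which bonds the step `COC(OC)/[C:1](=[CH:4]/[CH:7]=[N:8]/C)[CH3:6]>>COC(OC)[C:1](/[CH:4]=[CH:7]\[NH:8]C)=[CH2:6]` makes and breaks, and what molecule stands on each side of it.

In the reactant, `C/[N:8]=[CH:7]/[CH:4]=[C:1](\[CH3:6])C(OC)OC`, the methyl carbon C6 carries H6 and sits on C1, which also bears a dimethoxymethyl group, while N8 at the other end of the chain bears a methyl group. As drawn, from left to right, this step is a [1,5] sigmatropic shift of hydrogen from a methyl group, cis to the imine carbon and facing the lone pair of nitrogen, to the nitrogen of a 1-azadiene, giving a dienamine. The reactant is an open chain of five heavy atoms, C6, C1, C4, C7 and N8, with a carbon-carbon double bond at C1-C4 and a carbon-nitrogen double bond at C7-N8, joined through the single bond C4-C7. The product, `[CH2:6]=[C:1](/[CH:4]=[CH:7]\[NH:8]C)C(OC)OC`, is an isomer of the reactant, and each side of the step is one molecule. The new bond is H6-N8. The bond H6-C6 is lost, which leaves C6 as a methylene end with two hydrogens. C6-C1 rises to a double bond, and C1-C4 drops to a single bond. C4-C7 rises to a double bond, and C7-N8 drops to a single bond. N8 is now an amine nitrogen carrying the former H6. As drawn, C1 and N8 stand cis across the new C4-C7 double bond.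

The two reaction energies told here are taken between the reactant and the product, each at its lowest located minimum, as the product side's energy less the reactant side's; the geometries, the harmonic frequencies and the energies all come from one level, B3LYP-D3(BJ)/def2-SVP in the gas phase; throughout this class one molecule becomes another; 298.15 K, every species an ideal gas at 1 atm; the entropy term means minus the temperature times the entropy of the product side less that of the reactant side, so lost entropy shows as a plus. This step has an electronic reaction energy of 1.0 kcal/mol; in free energy it stands at 2.3 kcal/mol: a correction of +1.3 kcal/mol. The entropy term alone comes to +0.5 kcal/mol: as many molecules leave as entered, and what changes is mostly vibration; the remaining +0.8 kcal/mol of the correction comes from zero-point energy and thermal enthalpy. Class aside, over 17,607 computed steps in which one molecule becomes another, none larger than 26 non-hydrogen atoms, the corrections have their median at +0.1 kcal/mol; -1.6 kcal/mol to +3.1 kcal/mol holds four in five; where no class is known, the rule by the count of molecules adds nothing to the electronic reaction energy; keep a margin of 3.0 kcal/mol. For the 193 steps counted in this class alone the correction has a median of +1.1 kcal/mol and spans +0.3 kcal/mol to +1.9 kcal/mol in four cases of five; the step told here stands inside that range. Knowing the class sharpens the estimate: add 1.1 kcal/mol to the electronic reaction energy of a further step to reach the one in free energy, margin 0.8 kcal/mol, that range's farthest reach from its median, which covers at least four in five of the counted steps; both margins are on the correction between the two kinds of energy, neither on the level's own error; a class whose margin is over half of its median (0.8 kcal/mol on 1.1 kcal/mol) settles the correction's sign in four cases of five and leaves its size between +0.3 kcal/mol and +1.9 kcal/mol: the sign carries over, the amount does not. On this step the rule by the count of molecules adds nothing: 1.0 kcal/mol against 2.3 kcal/mol computed, 1.3 kcal/mol apart, inside the count's margin of 3.0 kcal/mol. With the class known, 1.0 kcal/mol plus 1.1 kcal/mol comes to 2.1 kcal/mol, which leaves 0.2 kcal/mol to the computed 2.3 kcal/mol, inside the class's margin of 0.8 kcal/mol; here the class's rule comes nearer.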